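I start with the bonds to make and break, and I write the step down: `CC(C)(C)[CH:9]=[N+:6]=[N-:1].C[C:3]#[C:5]C=O>>CC(C)(C)[C@@H:9]1[N:6]=[N:1][C:3](C)=[C:5]1C=O`. C9-C5 has to form. N1-C3 has to form. Those are the two new bonds, and nothing on the drawing breaks outright. C9-N6 drops to a single bond. C5-C3 goes from a triple bond to a double bond. N6 and N1 stay joined.

Now I place the atoms. In the diazo compound `CC(C)(C)[CH:9]=[N+:6]=[N-:1]`, C9 carries one hydrogen and the tert-butyl group. N6 stands between C9 and N1, and N1 is the terminal nitrogen. As drawn, N6 bears the formal positive charge and N1 the formal negative charge. In the alkyne `C[C:3]#[C:5]C=O`, C3 carries the methyl group and C5 carries the aldehyde group. So C9 ends up bonded to C5 and N1 ends up bonded to C3. The product `C[C:3]1=[C:5](C=O)[C@H:9](C(C)(C)C)[N:6]=[N:1]1` has a ring of five atoms. In that ring C5-C3 is a double bond and N6-N1 is a double bond. Both nitrogens are neutral there as drawn. C9 keeps its hydrogen and its tert-butyl group. C5 keeps the aldehyde group and C3 keeps the methyl group.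

The step drawn here, read from left to right, is a 1,3-dipolar cycloaddition of a diazo compound to an alkyne.

The map is drawn. The path is still open. I walk it from the reactant end. I fix my terms now: unless something else is named, an energy here is an electronic energy at B3LYP-D3(BJ)/def2-SVP in the gas phase and a barrier is counted from the complex of the two partners. One more term before I read any bond: by bond order is meant the Wiberg bond order in the IAO basis.

On the climb I watch C9-C5 and N1-C3: the point at 26% of the stretch of the path in which the bonds change has an electronic energy at B3LYP-D3(BJ)/def2-SVP in the gas phase of 13.8 kcal/mol above the complex of the two partners, with 2.48 Å for C9-C5 (bond order 0.16), 2.25 Å for N1-C3 (0.22).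

Where does the transition state lie? The transition state is reached at 37% of the stretch of the path in which the bonds change. How high does the path stand at that place? The calculation gives a 14.9 kcal/mol barrier above the complex of the two partners, in electronic energy at B3LYP-D3(BJ)/def2-SVP in the gas phase. Right beside it stands a 16.4 kcal/mol barrier above the complex of the two partners, in electronic energy at ωB97M-V/def2-TZVP//B3LYP-D3(BJ)/def2-SVP in the gas phase. How far have the two forming bonds come there? At the transition state the two forming bonds stand, on average, at 27% of their change in bond order; under 40% counts as early and over 60% as late, so it is early; the per cent of the stretch measures something else, the place on the way. Along the path the bonds change in one stage.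

Then I look again at C9-C5 and N1-C3: the point at 98% of the stretch of the path in which the bonds change has an electronic energy at B3LYP-D3(BJ)/def2-SVP in the gas phase of 33.3 kcal/mol below the complex of the two partners, with 1.62 Å for C9-C5 (bond order 0.95), 1.48 Å for N1-C3 (1.03). The path goes on beyond the point at 98% of that stretch: the energy there is still 17.0 kcal/mol above the minimum at the product end of the path. The step carries a -50.3 kcal/mol reaction energy between the minima at the two ends of the path, in electronic energy at B3LYP-D3(BJ)/def2-SVP in the gas phase.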